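`[H]/N=[C:6](/[N:3]=[CH:1]\C)[N:4](C)N`

The forecaster thought first of a shift of N4 from one carbon to the other inside a single molecule. Let us put the reactant on the board, `[H]/N=[C:6](/[N:3]=[CH:1]\C)[N:4](C)N`, and beside it the product, `C[CH:1]([N:3]=[C:6]=N)[N:4](C)N`. As drawn, N4 carries a methyl group and an amino group on both sides. In the reactant N4 is bonded to C6; in the product it is bonded to C1. So N4-C1 forms and N4-C6 breaks. Between the two carbons sits N3. C1-N3 drops to a single bond, and C6-N3 rises to a double bond. The reacting atoms N4, C6, N3 and C1 make a ring of four atoms at the saddle point.

Now the reasoning from the structures alone. The forecaster pictured N4 bound in part to both carbons at once within that small ring. It reasoned that the lone pair on N4 could not overlap well with both carbons in a ring of this size. It reasoned further that the conjugation of the reactant would have to be given up while that of the product was still incomplete. The forecaster thought that the amino and methyl groups on N4 would make it a better nucleophile toward C1, but it expected this to soften the barrier only slightly. The forecaster judged the driving force weak, and it expected a transition state that would be central between the two bonding situations. For the lengths, the forecaster expected the new contact to C1 to be the longer of the two, and it reasoned that the old bond to C6 would be only partly stretched.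

We turn to the geometry. At the saddle point the calculation gives lengths of 1.98 Å for N4-C1 and 1.57 Å for N4-C6 at the transition state. A word on terms before we go on: by bond order is meant the Wiberg bond order in the IAO basis, by charge the IAO charge, at B3LYP-D3(BJ)/def2-SVP on the data set's geometries. The calculation then gives a bond order of 0.46 for N4-C1 at the transition state and a bond order of 0.81 for N4-C6. For the two ring bonds through N3 it gives a bond order of 1.34 for C1-N3 and a bond order of 1.32 for C6-N3. On how far each has come: N4-C1 has made 45% of its change in bond order, and N4-C6 has made 27% of its change in bond order. On the average, the two forming and breaking bonds have made 36% of their change in bond order on average.

How high does this four-membered arrangement stand? For the energies we need a convention: barriers are counted from the reactant as the data set optimised it on its own; unless something else is named they are given in electronic energy, in the gas phase, at B3LYP-D3/TZVP. The energies are the RGD1 data set's own, at B3LYP-D3/TZVP; the set assigned the saddle point to this reaction with a trained classifier and reports no path followed from it at a DFT level; bond orders and charges are ours, at B3LYP-D3(BJ)/def2-SVP on the data set's geometries. For the forward direction the calculation gives a barrier of 49.3 kcal/mol in electronic energy at B3LYP-D3/TZVP in the gas phase (above the reactant as the data set optimised it on its own). Between the two sides it gives a reaction energy of 3.1 kcal/mol in electronic energy at B3LYP-D3/TZVP in the gas phase (between the molecules of the two sides, each as the data set optimised it on its own). For the way back it gives a 46.2 kcal/mol reverse barrier in electronic energy at B3LYP-D3/TZVP in the gas phase (above the product as the data set optimised it on its own).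

Now we go through the items one by one. On the new bond: the blind forecast of 2.05 Å for N4-C1 at the transition state came out 0.07 Å too long, which counts as a hit. On the old bond: the forecast of 1.85 Å for N4-C6 came out 0.28 Å too long. On the place of the saddle point between the two sides: the blind forecast that the transition state would be central does not hold: the transition state is early. On the height: the blind forecast of 37.0 kcal/mol for the barrier in electronic energy at B3LYP-D3/TZVP in the gas phase (above the reactant as the data set optimised it on its own) came out 12.3 kcal/mol too low.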